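Start with what you can read off the drawing, the groups on and next to the reacting atoms: `[CH3:9][OH:5].COC[C:6](c1ccccc1Cl)=[O:4]>>[CH2:9]=[O:5].COC[C@@H:6](c1ccccc1Cl)[OH:4]`. The step drawn here, read from left to right, is an uncatalysed transfer of two hydrogens from an alcohol to a carbonyl group. What is the alcohol? It is methanol, `[CH3:9][OH:5]`: carbon C9 carries O5, the named hydrogen H9 and two further hydrogens, and O5 carries H5. And the carbonyl partner? That is the ketone `COC[C:6](=[O:4])c1ccccc1Cl`, where C6 is double-bonded to O4 and has two carbon neighbours and no hydrogen. One neighbour is a methylene carbon bearing a methoxy group, which places an ether oxygen one carbon away from C6. The other neighbour is a benzene ring, attached directly to C6, with a chlorine on the ring carbon next to the point of attachment. Which bonds change? Two form and two break. H9-C9 breaks, and H9-C6 forms, a new bond from carbon to the same hydrogen. O5-H5 breaks, and H5-O4 forms, so this second hydrogen passes from oxygen to oxygen. C9-O5 rises to a double bond, and C6-O4 drops to a single bond. What do you have on the right? One product is formaldehyde, `[CH2:9]=[O:5]`. The other is the secondary alcohol `COC[C@H:6]([OH:4])c1ccccc1Cl`, in which C6 now bears the former H9 and a hydroxyl group as well as its two carbon neighbours. Those four groups are all different, and C6 is a stereocentre, drawn here as one configuration. The methoxy group, the ring and its chlorine stand on both sides as drawn.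

Gas phase, electronic energies, barriers from the separated molecules; the geometries come from B3LYP-D3(BJ)/def2-SVP. 27.1 kcal/mol at B3LYP/def2-SVP, 22.4 kcal/mol at B3LYP-D3(BJ)/def2-SVP: this step's barrier moves by -4.7 kcal/mol between the two. The class's own record, 38 steps computed alike: a median move of -4.9 kcal/mol, eight of ten from -7.0 kcal/mol to -4.0 kcal/mol: this step lies inside that span. What to allow for on a next step of this class computed alike: 2.1 kcal/mol around the barrier at B3LYP/def2-SVP with the class's median added, as in eight of ten or more of these steps. On this step itself 27.1 kcal/mol with the median added gives 22.2 kcal/mol, 0.2 kcal/mol from the 22.4 kcal/mol at B3LYP-D3(BJ)/def2-SVP: within that allowance. This step's barrier is better taken from ωB97M-V/def2-TZVP, which on the same geometries gives 31.4 kcal/mol.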